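`C[N+:6](=[CH2:9])[CH2-:7].N#CC[CH:8]=[CH2:2]`

Exam question: what does a methyl group in place of a hydrogen on C9 do to the ring-forming step between a dipole and an alkene?

The two reactions as drawn are `C[N+:6](=[CH2:9])[CH2-:7].N#CC[CH:8]=[CH2:2]>>C[N:6]1[CH2:9][CH2:2][C@@H:8](CC#N)[CH2:7]1` for the hydrogen member and `C/[N+:6]([CH2-:7])=[CH:9]/C.N#CC[CH:8]=[CH2:2]>>C[N:6]1[CH2:7][C@@H:8](CC#N)[CH2:2][C@@H:9]1C` for the methyl member. In both, the middle atom of the dipole, N6, carries a methyl group and is flanked by C7 and C9. C7 bears two hydrogens in both members. C9 bears two hydrogens in the hydrogen member, and one hydrogen and a methyl group in the methyl member. The alkene is the same in both, `[CH2:2]=[CH:8]CC#N`, with C2 as a methylene end and a cyanomethyl group on C8.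

Two bonds form, C9-C2 and C7-C8, and a ring of five atoms closes through N6, C7, C8, C2 and C9. C9-N6 drops to a single bond, and C2-C8 drops to a single bond. The one change thus sits directly on an atom that gains a bond, while the other end of the dipole is untouched.

Three questions are open. What happens to the barrier from one member to the other? How far has each new bond come at the transition state? Where does each member end?

Energies come first. Unless the sentence names something else, read every energy as electronic energy at ωB97M-V/def2-TZVP on geometries from B3LYP-D3(BJ)/def2-SVP in the gas phase and every barrier as measured from the separated molecules. In the calculation, from the hydrogen member to the methyl member the barrier in electronic energy above the separated molecules at ωB97M-V/def2-TZVP//B3LYP-D3(BJ)/def2-SVP in the gas phase goes up by 2.7 kcal/mol, from -3.0 kcal/mol to -0.3 kcal/mol.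

Now the transition state of each member, endo in both, with the reacting atoms in a ring of five atoms. The methyl group stands on C9. The next bond to ask about is C9-C2, the new bond at that atom. Then comes C7-C8, at the end of the dipole that carries the same groups in both members. Bond orders are Wiberg bond orders in the IAO basis, at B3LYP-D3(BJ)/def2-SVP. Which of the two new bonds has come further in each member? At the transition state of the hydrogen member, C9-C2 and C7-C8 are about equally far along, and C9-C2 and C7-C8 are about equally far along at the transition state of the methyl member.

Setting the members side by side gives one finding for the progress of these bonds: the two members are about the same in the mean share of their change in bond order that the two forming bonds have made, the share of its change in bond order that C9-C2 has made, the share of its change in bond order that C7-C8 has made and the synchronicity, all at the transition state. As for the place of the saddle point on the path, the transition state is early in both members.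

Where does the step end? For the two products, the reaction energy in electronic energy between the separate, relaxed molecules of the two sides at ωB97M-V/def2-TZVP//B3LYP-D3(BJ)/def2-SVP in the gas phase for the hydrogen member, -75.8 kcal/mol, is lower than that for the methyl member, -73.2 kcal/mol.

Finally, with the method of the geometries, the barrier in electronic energy above the separated molecules at B3LYP-D3(BJ)/def2-SVP in the gas phase for the methyl member, -3.8 kcal/mol, is higher than that for the hydrogen member, -6.8 kcal/mol.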